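Which number do people mean when they quote the barrier of this step?

Let us begin with the groups around the reacting atoms in `Fc1c(F)c(F)c([N:6]=[N+:2]=[N-:8])c(F)c1F.CC(=O)[C:9](C)=[CH2:5]>>CC(=O)[C@:9]1(C)[N:8]=[N:2][N:6](c2c(F)c(F)c(F)c(F)c2F)[CH2:5]1`. N6 carries the pentafluorophenyl ring, N2 is the middle nitrogen of the azide, and N8 is its bare terminal nitrogen. On the alkene, C5 is a methylene end, while C9 carries a methyl group and an acetyl group. Two new bonds form here, N6-C5 and N8-C9. N6-N2 drops to a single bond, and so does C5-C9. The product holds a ring of five atoms.

As drawn, from left to right, this step is a 1,3-dipolar cycloaddition of an azide to an alkene.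

The transition state here is s-cis: the non-reacting carbonyl group on C9 has its oxygen on the same side of its bond to C9 as the double bond C5-C9.

From the structures alone, one would expect the two groups on C9 and uneven bond formation to raise the barrier. The forecaster reasoned that the pentafluorophenyl group would lower it by making the azide more electrophilic at its inner nitrogen, mistaking that atom for the electrophilic end, which in an azide is the terminal nitrogen, here N8. The forecaster argued that two new single bonds in place of two pi bonds should release energy. It thought that the lost conjugation between alkene and carbonyl and the new quaternary carbon would temper that gain.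

One saddle point can carry several barrier numbers, all of them correct, so we must say which one we mean. Here the level is ωB97M-V/def2-TZVP//B3LYP-D3(BJ)/def2-SVP in the gas phase, energies are told in electronic energy and a barrier is measured from the separated molecules, save where something else is named. The calculation starts us with a barrier of 16.3 kcal/mol in electronic energy above the separated molecules at ωB97M-V/def2-TZVP//B3LYP-D3(BJ)/def2-SVP in the gas phase. The blind forecast of 19.0 kcal/mol for the barrier in electronic energy above the separated molecules at ωB97M-V/def2-TZVP//B3LYP-D3(BJ)/def2-SVP in the gas phase proved 2.7 kcal/mol too high.

Now we go through the kinds of energy. Zero-point energy is the vibrational energy that a molecule keeps even at absolute zero. With that term included, next comes a barrier of 17.3 kcal/mol in electronic energy with zero-point energy above the separated molecules at ωB97M-V/def2-TZVP//B3LYP-D3(BJ)/def2-SVP in the gas phase. Enthalpy brings a barrier of 16.9 kcal/mol in enthalpy above the separated molecules at ωB97M-V/def2-TZVP//B3LYP-D3(BJ)/def2-SVP in the gas phase. Going from electronic energy to enthalpy at B3LYP-D3(BJ)/def2-SVP in the gas phase moves the barrier, counted from the separated molecules, by 0.6 kcal/mol: the two values count as about the same.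

The real step in the climb arrives with free energy, which gives a barrier of 30.3 kcal/mol in free energy (harmonic, 1 atm) above the separated molecules at ωB97M-V/def2-TZVP//B3LYP-D3(BJ)/def2-SVP in the gas phase. Going from electronic energy to free energy (harmonic, 1 atm) at B3LYP-D3(BJ)/def2-SVP in the gas phase raises the barrier, counted from the separated molecules, by 14.0 kcal/mol. The treatment of the low modes is the next choice, and it yields a barrier of 31.5 kcal/mol in free energy (low modes after Grimme, 1 atm) above the separated molecules at ωB97M-V/def2-TZVP//B3LYP-D3(BJ)/def2-SVP in the gas phase. The standard state is the last choice, and there we find a barrier of 28.4 kcal/mol in free energy (harmonic, 1 M) above the separated molecules at ωB97M-V/def2-TZVP//B3LYP-D3(BJ)/def2-SVP in the gas phase. Its partner with the other treatment of the low modes is a barrier of 29.6 kcal/mol in free energy (low modes after Grimme, 1 M) above the separated molecules at ωB97M-V/def2-TZVP//B3LYP-D3(BJ)/def2-SVP in the gas phase.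

Where does the step lead? The path closes with a reaction energy of -21.1 kcal/mol in electronic energy between the minima at the two ends of the path at ωB97M-V/def2-TZVP//B3LYP-D3(BJ)/def2-SVP in the gas phase. Beside it stands a reaction energy of -14.9 kcal/mol in electronic energy between the minima at the two ends of the path at B3LYP-D3(BJ)/def2-SVP in the gas phase. The calculation also holds a reaction energy of -29.2 kcal/mol in electronic energy between the separate, relaxed molecules of the two sides at ωB97M-V/def2-TZVP//B3LYP-D3(BJ)/def2-SVP in the gas phase. The blind forecast of -28.0 kcal/mol for the reaction energy in electronic energy between the separate, relaxed molecules of the two sides at ωB97M-V/def2-TZVP//B3LYP-D3(BJ)/def2-SVP in the gas phase proved 1.2 kcal/mol too high, which counts as a hit.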